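`N#C[C@@H:6]1[C:5](=O)[CH:8]=[C:9]1c1ccco1`

Of the bonds among C5, C6, C8 and C9, which have to be made and which broken in `N#C[C@@H:6]1[C:5](=O)[CH:8]=[C:9]1c1ccco1>>N#C/[CH:6]=[C:9](\c1ccco1)[CH:8]=[C:5]=O`? The step drawn here, read from left to right, is an electrocyclic ring opening of a cyclobutenone to a vinylketene.

C5-C6 is the one bond that breaks, and no pair of atoms that were apart becomes bonded.

What does the reactant hold at these atoms? It has a four-membered ring of carbon atoms. C5 is the carbonyl carbon, bonded to C6 and C8. C8 bears a hydrogen and has a double bond to C9. C9 bears a furan ring and a single bond to C6. C6 is a stereocentre, with a hydrogen and the cyano group.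

What is new in the product? The ring has opened to a chain, and C5-C8 rises to a double bond. C9-C6 also rises to a double bond, while C8-C9 drops to a single bond. C5 now bears only C8 and the oxygen as a ketene carbon, and the cyano group and the furan ring are drawn on the same side of C9-C6.

Gas phase, electronic energies, barriers from the minimum at the reactant end of the path; the geometries come from B3LYP-D3(BJ)/def2-SVP. 17.3 kcal/mol at B3LYP/def2-SVP, 16.6 kcal/mol at B3LYP-D3(BJ)/def2-SVP: this step's barrier moves by -0.7 kcal/mol between the two. The moves of 127 steps computed alike in its class have the median -0.6 kcal/mol; eight of ten are found in the span from -1.0 kcal/mol to -0.2 kcal/mol: this step lies inside that span. Take what B3LYP/def2-SVP gives for the barrier of a next step computed alike, add the class's median, and the result estimates the B3LYP-D3(BJ)/def2-SVP barrier within an allowance of 0.4 kcal/mol: no fewer than eight of ten counted steps lay within the allowance. Taken as it is, this step's barrier at B3LYP/def2-SVP misses the one at B3LYP-D3(BJ)/def2-SVP by 0.7 kcal/mol; with the median added the sum reads 16.7 kcal/mol and misses by 0.1 kcal/mol: within the allowance. The 127 steps counted include this step.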